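The bonds that change can be read off the labelled reaction `CO[C:4]([O:3][CH2:8][C:6](C#N)=[CH2:1])=[CH2:2]>>CO[C:4](=[O:3])[CH2:2][CH2:1][C:6](C#N)=[CH2:8]`. As drawn, the reactant is an allyl vinyl ether: a ketene acetal carbon bears a methoxy group, a terminal methylene and an allylic oxygen, and the allyl part bears a cyano group on its central carbon. The product is a methyl ester with a cyano-substituted terminal alkene. C2-C1 forms and O3-C8 breaks.

Reactant end of the path, transition state, product end: in that order, the labelled atoms' IAO charges, at B3LYP-D3(BJ)/def2-SVP, in e: C2 -0.46, -0.38, -0.29; C4 0.39, 0.46, 0.51; O3 -0.34, -0.38, -0.44; C8 -0.03, -0.06, -0.25; C6 -0.03, -0.16, -0.02; C1 -0.24, -0.19, -0.23. C6 is the central carbon of the allyl part, the one that bears the cyano group, and it sits between the methylene attached to oxygen and the terminal methylene; in the calculation, at the transition state C6 is more negative than at the reactant end of the path, by 0.13 e, and than at the product end, by 0.14 e.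

Once more in the order reactant end of the path, transition state, product end, the bonds that change have these Wiberg orders (IAO basis, at B3LYP-D3(BJ)/def2-SVP): C2-C1 0.00, 0.41, 0.99; O3-C8 0.95, 0.66, 0.00; C4-O3 1.02, 1.25, 1.80; C8-C6 0.98, 1.18, 1.85; C2-C4 1.75, 1.39, 0.96; C6-C1 1.86, 1.42, 1.00. The synchronicity at the transition state is 0.86: it is counted only over the bonds that form or break (C2-C1 and O3-C8), not over those that only change their order, and 1 would mean that all of them have gone through the same share of their change in bond order. The reacting atoms form a ring of six atoms at the transition state, in the boat shape. The transition state has a single imaginary frequency of 452i cm-1; of the stretching of the two forming and breaking bonds in that mode C2-C1 makes up the largest share, 64%.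

Two of the changing bonds end at the cyano-bearing carbon C6, one to each methylene neighbour. Reactant end of the path, transition state, product end: in that order, the sum of the Wiberg orders of the changing bonds that end at one atom: C6 (C8-C6 and C6-C1): 2.84, 2.60, 2.85, the transition state's the lowest of the three. Where a labelled atom with two or more changing bonds is more negative at the transition state than at either end of the path, the sum of these bonds' orders is lowest at the transition state, by 0.10 or more against both ends, in 95 of every 100 such atoms in the steps computed for this set as this one was, neither lowest nor highest by that much in 5, and highest in 0; C6 belongs to the 95 with the lowest sum at the transition state.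

For the passage from the ketene acetal to the methyl ester through this six-membered ring, the computed energy profile has a 22.9 kcal/mol barrier in electronic energy above the reactant at its lowest located minimum at ωB97M-V/def2-TZVP//B3LYP-D3(BJ)/def2-SVP in the gas phase.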